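`Cc1ccc([C:9]2=[CH:3][CH2:7][O:8][C:1](=O)[CH2:6]2)cc1`

A para-tolyl group sits on C9 and an ester group lies between C6 and C7 in the step `Cc1ccc([C:9]2=[CH:3][CH2:7][O:8][C:1](=O)[CH2:6]2)cc1>>Cc1ccc([C:9]([CH:3]=[CH2:7])=[CH2:6])cc1.O=[C:1]=[O:8]`. As drawn, from left to right, this step is a retro-hetero-Diels-Alder loss of carbon dioxide from a 3,6-dihydro-2-pyranone to a diene. The reactant `Cc1ccc([C:9]2=[CH:3][CH2:7][O:8][C:1](=O)[CH2:6]2)cc1` is a six-membered ring of C9, C3, C7, O8, C1 and C6, with C9-C3 as its one carbon-carbon double bond. C1 is the carbonyl carbon of the ester group: it carries an exocyclic oxygen and is bonded to the ring oxygen O8 and to C6, a methylene carbon. O8 is bonded on its other side to C7, a second methylene carbon. C3 bears one hydrogen, and C9 bears none. Two bonds break, C6-C1 and C7-O8, and the ring opens into two molecules. C1 and its two oxygens make up carbon dioxide `O=[C:1]=[O:8]`, in which O8-C1 rises to a double bond. In the diene `[CH2:7]=[CH:3][C:9](=[CH2:6])c1ccc(C)cc1`, C6-C9 and C3-C7 each rise to a double bond, and C9-C3 drops to a single bond. C6 and C7 are the methylene ends of that diene. Each barrier stands above the reactant at its lowest located minimum; the structures are the gas-phase ones throughout, and a solvent model is laid on them in single-point calculations; every barrier here is an electronic energy at B3LYP-D3(BJ)/def2-SVP. This step has a barrier of 34.2 kcal/mol in a conductor-like polarizable continuum model of acetonitrile and one of 35.3 kcal/mol in the SMD (solvation model based on density) continuum model of acetonitrile: the change of model shifts the barrier by +1.1 kcal/mol. Looking at all 493 counted steps of this class, eight of ten shifts lie from +0.3 kcal/mol to +1.1 kcal/mol, around a median of +0.7 kcal/mol; this step is one of the counted; it lies at the upper edge of that span. Should a further step of the class come up, the class's rule gives that step's barrier in the SMD model of acetonitrile as the one in the conductor-like model of acetonitrile plus 0.7 kcal/mol; the margin that goes with the estimate is 0.4 kcal/mol, the farthest that the span runs from its median; no error of a continuum model is in that margin, only the spread of the shift; more than half of the median shift is margin here (0.4 kcal/mol of 0.7 kcal/mol): the direction carries to a further step, the size much less so. Taking this step as the case, 34.2 kcal/mol plus 0.7 kcal/mol is 34.9 kcal/mol; the calculation in the SMD model of acetonitrile gives 35.3 kcal/mol, so that 0.4 kcal/mol lies between the two, inside the margin; had nothing been added, 1.1 kcal/mol would lie between the two.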